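Let us put the step on the board: `C/[CH:9]=[C:7](/N)[NH:2][C:1](N)(O)[NH2:6]>>C[C@H:9](/[C:7](N)=[NH+:2]\[C-:1](N)O)[NH2:6]`. Which bonds have to be made and broken? N6-C9 forms and C1-N6 breaks, so the amino group N6 travels from C1 to C9, and C7-C9 drops to a single bond while N2-C7 rises to a double bond.

We read the two ends slowly. On the left, C1 carries four neighbours that are all heteroatoms: N2, N6, a second amino group and a hydroxyl group. C9 is a doubly bonded carbon with a methyl group and a hydrogen, and C7 holds an amino group and N2. On the right, C9 holds N6, the methyl group and a hydrogen, and it is drawn as a stereocentre. C1 holds N2, its amino group and its hydroxyl group, and it has a formal negative charge. N2 has a formal positive charge, and the molecule as a whole stays neutral.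

The saddle point and the minima on both sides were optimised at B3LYP-D3(BJ)/def2-SVP in the gas phase, and every other level we look at is a single point on those geometries. How high does the saddle point stand for this transfer of N6? How far does that number differ from one level to the next? And how far does the other end of the path lie from the reactant end? Barriers are counted from the minimum at the reactant end of the path; unless something else is named they are given in electronic energy, in the gas phase, at B3LYP-D3(BJ)/def2-SVP.

We begin at the geometry's own level, which carries a dispersion term. At B3LYP-D3(BJ)/def2-SVP, in electronic energy, the D3(BJ) dispersion term lowers the barrier, counted from the minimum at the reactant end of the path, by 1.1 kcal/mol. The two remaining levels share one basis set. Going from B3LYP-D3(BJ)/def2-SVP to M06-2X/def2-TZVP//B3LYP-D3(BJ)/def2-SVP, in electronic energy in the gas phase, moves the barrier, counted from the minimum at the reactant end of the path, by 0.2 kcal/mol, which counts as about the same. And the other of the pair? Going from B3LYP-D3(BJ)/def2-SVP to ωB97M-V/def2-TZVP//B3LYP-D3(BJ)/def2-SVP, in electronic energy in the gas phase, lowers the barrier, counted from the minimum at the reactant end of the path, by 1.6 kcal/mol.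

With the shifts on the board, we write down the barriers themselves, in the same order. The transfer of N6 from C1 to C9 faces a barrier in electronic energy above the minimum at the reactant end of the path at B3LYP-D3(BJ)/def2-SVP in the gas phase that comes to 76.4 kcal/mol. Next in the column stands a barrier in electronic energy above the minimum at the reactant end of the path at B3LYP/def2-SVP//B3LYP-D3(BJ)/def2-SVP in the gas phase that comes to 77.5 kcal/mol. The calculation then has a barrier in electronic energy above the minimum at the reactant end of the path at M06-2X/def2-TZVP//B3LYP-D3(BJ)/def2-SVP in the gas phase that comes to 76.2 kcal/mol. The column of barriers ends with a barrier in electronic energy above the minimum at the reactant end of the path at ωB97M-V/def2-TZVP//B3LYP-D3(BJ)/def2-SVP in the gas phase that comes to 74.8 kcal/mol.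

Now the other end of the path, with N6 on C9 and the formal charges on N2 and C1. Here we write a 42.8 kcal/mol reaction energy in electronic energy between the minima at the two ends of the path at B3LYP-D3(BJ)/def2-SVP in the gas phase. Beside it stands a 42.9 kcal/mol reaction energy in electronic energy between the minima at the two ends of the path at B3LYP/def2-SVP//B3LYP-D3(BJ)/def2-SVP in the gas phase. The pair on the shared basis set opens with a 47.1 kcal/mol reaction energy in electronic energy between the minima at the two ends of the path at M06-2X/def2-TZVP//B3LYP-D3(BJ)/def2-SVP in the gas phase. The column ends with a 47.5 kcal/mol reaction energy in electronic energy between the minima at the two ends of the path at ωB97M-V/def2-TZVP//B3LYP-D3(BJ)/def2-SVP in the gas phase.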